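I read the drawn reactant: `O=[C:10]1[O:7][C@H:3]2[CH:4]=[CH:11][C@:2]1(C(F)(F)F)[CH:9]=[C:8]2c1ncco1`. C2 carries the trifluoromethyl group and is bonded to the carbonyl carbon C10. C3 carries one hydrogen and is bonded to the ester oxygen O7. C10 and O7 make up a lactone bridge between C2 and C3. C8 sits next to C3 and carries the oxazolyl group. C4 and C11 share a double bond. C8 and C9 share another. Leave out the bridge and the carbons form a six-membered ring.

The step as drawn: `O=[C:10]1[O:7][C@H:3]2[CH:4]=[CH:11][C@:2]1(C(F)(F)F)[CH:9]=[C:8]2c1ncco1>>O=[C:10]=[O:7].FC(F)(F)[c:2]1[cH:11][cH:4][cH:3][c:8](-c2ncco2)[cH:9]1`. Two bonds break, C2-C10 and C3-O7. I keep my eye on those two. As drawn, from left to right, this step is a retro-Diels-Alder loss of carbon dioxide from the bicyclic adduct of a 2-pyrone and an alkyne.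

Before any number, I want the forecast on the table. The forecaster reasoned that both cleavages would run through one transition state with no intermediate. The forecaster judged C3-O7 to be the weaker partner of the lactone. It reasoned that stretching C3-O7 would place positive character on C3, which it mistakenly took to be conjugated through C8 to the oxazolyl group: such a charge spreads to C9 and C11, not to C8 or the group there. The forecaster reasoned that stretching C2-C10 would place negative character on C10 next to the bridgehead, which is probably mistaken: that charge would sit better on C2, the carbon that carries the trifluoromethyl group. It judged the supposed charge on C10 less comfortable. It expected C3-O7 to change before C2-C10. The forecaster reasoned that carbon dioxide and a benzene ring would make the step strongly downhill. It concluded that the transition state should come early. It guessed a number for the barrier from the weakened lactone bond and the stabilised product.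

I turn to the calculation now. Unless something else is named, an energy here is an electronic energy at B3LYP-D3(BJ)/def2-SVP in the gas phase, and a barrier is counted from the minimum at the reactant end of the path. Bond orders are Wiberg bond orders in the IAO basis. I take C2-C10 and C3-O7 as my two gauges. 1% into the stretch of the path in which the bonds change, the electronic energy at B3LYP-D3(BJ)/def2-SVP in the gas phase stands at 3.4 kcal/mol above the minimum at the reactant end of the path; C2-C10 is 1.61 Å long (bond order 0.83), C3-O7 is 1.56 Å long (0.83).

Where does the transition state lie? The transition state comes at 36% of the stretch of the path in which the bonds change. The blind forecast that the transition state would be early does not hold: the two breaking bonds have made 41% of their change in bond order at the transition state, on average: by that measure (under 40% early, over 60% late) it is central; where it lies on the way, in per cent of the stretch, is another measure.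

Next, the height of the climb. The calculation puts it at a barrier in electronic energy above the minimum at the reactant end of the path at ωB97M-V/def2-TZVP//B3LYP-D3(BJ)/def2-SVP in the gas phase that comes to 20.0 kcal/mol. The path itself carries a barrier in electronic energy above the minimum at the reactant end of the path at B3LYP-D3(BJ)/def2-SVP in the gas phase that comes to 15.4 kcal/mol. The blind forecast of 26.0 kcal/mol for the barrier in electronic energy above the minimum at the reactant end of the path at B3LYP-D3(BJ)/def2-SVP in the gas phase lies 10.6 kcal/mol over the calculated value.

Do the two bonds change together or one after the other? The blind forecast that C3-O7 would change before C2-C10 along the path has the numbers leaning in its favour: they put C3-O7 ahead late on the path, though not by enough on every measure for a firm call.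

Now the shape of the path. The forecast that the path would run in one stage holds: along the path the bonds change in one stage.

I check C2-C10 and C3-O7 once more. 76% into the stretch of the path in which the bonds change, the electronic energy at B3LYP-D3(BJ)/def2-SVP in the gas phase stands at 6.7 kcal/mol below the minimum at the reactant end of the path; C2-C10 is 2.19 Å long (bond order 0.16), C3-O7 is 2.19 Å long (0.08). At 76% of that stretch the path is not yet at its end: the energy there lies 47.1 kcal/mol above the minimum at the product end of the path. The whole step has a reaction energy of -53.8 kcal/mol in electronic energy between the minima at the two ends of the path at B3LYP-D3(BJ)/def2-SVP in the gas phase.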